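`N#C[C:1]1=[CH:4][CH:3]=[CH:8]C1.CC[CH:9]=[S:5]`

How high is the barrier of this step, and how far does the number differ from one level of theory to another, with the structures held the same?

The ring of atoms in which the bonds change holds six atoms at the saddle point, C1, C4, C3, C8, S5 and C9, in the step drawn as `N#C[C:1]1=[CH:4][CH:3]=[CH:8]C1.CC[CH:9]=[S:5]>>CC[C@@H:9]1[C@:1]2(C#N)C[C@@H:8]([CH:3]=[CH:4]2)[S:5]1`. The saddle point is exo, with the ethyl group as the reference group. As drawn, from left to right, this step is a hetero-Diels-Alder reaction of a diene with a thiocarbonyl compound. C1 carries the cyano group and C9 carries the ethyl group. C1-C9 forms and C8-S5 forms. C1-C4 and C3-C8 each drop to a single bond, C4-C3 rises to a double bond, and C9-S5 drops to a single bond.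

The saddle point and the minima on both sides were optimised at B3LYP-D3(BJ)/def2-SVP, and each of the other levels is a single point on those structures. Two questions stand open. How high does the saddle point lie above the separated molecules? What is the energy of the reaction from one side to the other?

The level is B3LYP-D3(BJ)/def2-SVP in the gas phase, the energies are given in electronic energy and a barrier is counted from the separated molecules, unless something else is named. For the step as drawn, the calculation gives a 2.8 kcal/mol barrier above the separated molecules, in electronic energy at B3LYP-D3(BJ)/def2-SVP in the gas phase. The two sides of the reaction are separated by a reaction energy that comes to -24.9 kcal/mol between the separate, relaxed molecules of the two sides, in electronic energy at B3LYP-D3(BJ)/def2-SVP in the gas phase.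

Two of the other levels share one functional and differ in basis set, and the first of them comes next. The saddle point here carries a 5.4 kcal/mol barrier above the separated molecules, in electronic energy at M06-2X/6-311+G(d,p)//B3LYP-D3(BJ)/def2-SVP in the gas phase. For the two sides there is a reaction energy that comes to -28.9 kcal/mol between the separate, relaxed molecules of the two sides, in electronic energy at M06-2X/6-311+G(d,p)//B3LYP-D3(BJ)/def2-SVP in the gas phase. From B3LYP-D3(BJ)/def2-SVP to M06-2X/6-311+G(d,p)//B3LYP-D3(BJ)/def2-SVP the barrier, counted from the separated molecules, rises by 2.6 kcal/mol; both barriers are in electronic energy in the gas phase.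

The other basis set comes next. Here the saddle point carries a 7.2 kcal/mol barrier above the separated molecules, in electronic energy at M06-2X/def2-TZVP//B3LYP-D3(BJ)/def2-SVP in the gas phase. The two sides are separated by a reaction energy that comes to -27.0 kcal/mol between the separate, relaxed molecules of the two sides, in electronic energy at M06-2X/def2-TZVP//B3LYP-D3(BJ)/def2-SVP in the gas phase. From B3LYP-D3(BJ)/def2-SVP to M06-2X/def2-TZVP//B3LYP-D3(BJ)/def2-SVP the barrier, counted from the separated molecules, rises by 4.4 kcal/mol; both barriers are in electronic energy in the gas phase.

Another functional enters now. The same structures give a 7.8 kcal/mol barrier above the separated molecules, in electronic energy at ωB97X-D/def2-SVP//B3LYP-D3(BJ)/def2-SVP in the gas phase. Between the two sides stands a reaction energy that comes to -29.6 kcal/mol between the separate, relaxed molecules of the two sides, in electronic energy at ωB97X-D/def2-SVP//B3LYP-D3(BJ)/def2-SVP in the gas phase. From B3LYP-D3(BJ)/def2-SVP to ωB97X-D/def2-SVP//B3LYP-D3(BJ)/def2-SVP the barrier, counted from the separated molecules, rises by 5.0 kcal/mol; both barriers are in electronic energy in the gas phase.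

One level remains. Its figure for the two sides is a reaction energy that comes to -34.1 kcal/mol between the separate, relaxed molecules of the two sides, in electronic energy at PBE0-D3(BJ)/def2-SVP//B3LYP-D3(BJ)/def2-SVP in the gas phase. From B3LYP-D3(BJ)/def2-SVP to PBE0-D3(BJ)/def2-SVP//B3LYP-D3(BJ)/def2-SVP the barrier, counted from the separated molecules, falls by 2.4 kcal/mol; both barriers are in electronic energy in the gas phase. The saddle point carries a 0.4 kcal/mol barrier above the separated molecules, in electronic energy at PBE0-D3(BJ)/def2-SVP//B3LYP-D3(BJ)/def2-SVP in the gas phase and a 7.4 kcal/mol barrier above the complex of the two partners, in electronic energy at PBE0-D3(BJ)/def2-SVP//B3LYP-D3(BJ)/def2-SVP in the gas phase. The depth of the complex is no sharp number here: in a double-zeta basis close partners borrow each other's basis functions, and that lowers both the complex and the transition state by a few kcal/mol against the separated molecules.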